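In `C[C:7]([C-:5](C#N)[N+:4](c1ccccc1F)=[CH2:2])=[O:6]>>C[C:7]1=[C:5](C#N)[N:4](c2ccccc2F)[CH2:2][O:6]1` one bond has to be made, C2-O6, and none has to be broken. The new bond joins the methylene end C2 to the carbonyl oxygen O6. N4-C2 drops to a single bond, and C7-O6 drops to a single bond as well. C5-C7 rises to a double bond. On the left, N4 bears a formal positive charge and C5 a formal negative charge; N4 also carries the fluorophenyl ring, C5 the cyano group and C7 a methyl group. On the right both formal charges are gone, and the same groups stand on a five-membered ring.

The step drawn here, read from left to right, is a ring closure of an acyl azomethine ylide to a 4-oxazoline.

The saddle point and the minima on both sides were optimised at B3LYP-D3(BJ)/def2-SVP, and each further level in this account is a single point on those geometries. How high is the barrier of this step, and how far does its value differ from level to level? What reaction energy belongs to the step at each level?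

What follows is electronic energy at B3LYP-D3(BJ)/def2-SVP in the gas phase, with each barrier counted from the reactant at its lowest located minimum, wherever nothing else is named. For this step the calculation finds a barrier of 6.1 kcal/mol in electronic energy above the reactant at its lowest located minimum at B3LYP-D3(BJ)/def2-SVP in the gas phase. The passage from the open reactant to the ring comes with a reaction energy of -9.8 kcal/mol in electronic energy between the reactant and the product, each at its lowest located minimum at B3LYP-D3(BJ)/def2-SVP in the gas phase.

The single points start with two levels that share a functional and differ in basis set. The first of this pair assigns the step a barrier of 6.6 kcal/mol in electronic energy above the reactant at its lowest located minimum at M06-2X/6-311+G(d,p)//B3LYP-D3(BJ)/def2-SVP in the gas phase. Beside it stands a reaction energy of -14.3 kcal/mol in electronic energy between the reactant and the product, each at its lowest located minimum at M06-2X/6-311+G(d,p)//B3LYP-D3(BJ)/def2-SVP in the gas phase. With B3LYP-D3(BJ)/def2-SVP as the reference, M06-2X/6-311+G(d,p)//B3LYP-D3(BJ)/def2-SVP moves the barrier, counted from the reactant at its lowest located minimum, by no more than 0.5 kcal/mol, in electronic energy in the gas phase: the two values count as about the same. The second of the pair yields a barrier of 6.6 kcal/mol in electronic energy above the reactant at its lowest located minimum at M06-2X/def2-TZVP//B3LYP-D3(BJ)/def2-SVP in the gas phase. For the ring as product, the computed value is a reaction energy of -14.9 kcal/mol in electronic energy between the reactant and the product, each at its lowest located minimum at M06-2X/def2-TZVP//B3LYP-D3(BJ)/def2-SVP in the gas phase. With B3LYP-D3(BJ)/def2-SVP as the reference, M06-2X/def2-TZVP//B3LYP-D3(BJ)/def2-SVP moves the barrier, counted from the reactant at its lowest located minimum, by no more than 0.5 kcal/mol, in electronic energy in the gas phase: the two values count as about the same.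

Two further levels share a second functional, again with two basis sets. The first of these assigns the step a barrier of 5.6 kcal/mol in electronic energy above the reactant at its lowest located minimum at ωB97X-D/6-311+G(d,p)//B3LYP-D3(BJ)/def2-SVP in the gas phase. With it goes a reaction energy of -12.8 kcal/mol in electronic energy between the reactant and the product, each at its lowest located minimum at ωB97X-D/6-311+G(d,p)//B3LYP-D3(BJ)/def2-SVP in the gas phase. With B3LYP-D3(BJ)/def2-SVP as the reference, ωB97X-D/6-311+G(d,p)//B3LYP-D3(BJ)/def2-SVP moves the barrier, counted from the reactant at its lowest located minimum, by no more than 0.5 kcal/mol, in electronic energy in the gas phase: the two values count as about the same. The last single point yields a barrier of 5.8 kcal/mol in electronic energy above the reactant at its lowest located minimum at ωB97X-D/def2-SVP//B3LYP-D3(BJ)/def2-SVP in the gas phase. Its companion for the ring is a reaction energy of -14.5 kcal/mol in electronic energy between the reactant and the product, each at its lowest located minimum at ωB97X-D/def2-SVP//B3LYP-D3(BJ)/def2-SVP in the gas phase. With B3LYP-D3(BJ)/def2-SVP as the reference, ωB97X-D/def2-SVP//B3LYP-D3(BJ)/def2-SVP moves the barrier, counted from the reactant at its lowest located minimum, by no more than 0.3 kcal/mol, in electronic energy in the gas phase: the two values count as about the same.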